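As drawn in `CC(=O)C1C[C:3]1(C)[C:4]#[N:2]>>CC(=O)C1C[C:3]1(C)[N+:2]#[C-:4]`, a methyl group and a cyano group sit on C3, and the neighbouring ring carbon bears an acetyl group. A carbon-nitrogen bond forms and a carbon-carbon bond breaks: this pattern the step shares with the other members of its class, steps that start from one molecule, all from two public data sets, all recomputed alike. Membership goes by the changing bonds and by which of them share an atom, not by what else the molecule bears; the largest member has 10 non-hydrogen atoms. The reactant, `CC(=O)C1C[C:3]1(C)[C:4]#[N:2]`, is a cyclopropane whose three ring carbons are C3, a methylene carbon and a methine carbon. C3 carries no hydrogen: its four bonds run to the methylene carbon, the methine carbon, the methyl carbon and C4. C4 is the carbon of the cyano group and is triply bonded to N2, which has C4 as its sole neighbour. The acetyl group stands on the methine carbon, directly bonded to C3 in the ring, and its carbonyl carbon is attached to neither C4 nor N2. Between the two structures C3-C4 breaks and C3-N2 forms. These two bonds share C3, and their other ends, C4 and N2, are the two atoms of one group. The product, `[C-:4]#[N+:2][C:3]1(C)CC1C(C)=O`, is an isocyanide: N2 now stands on C3 and bears a formal positive charge, while C4, now terminal, bears a formal negative charge. Barriers from the minimum at the reactant end of the path, in electronic energy, in the gas phase, on geometries optimised at B3LYP-D3(BJ)/def2-SVP. Between B3LYP/def2-SVP and B3LYP-D3(BJ)/def2-SVP this step's barrier moves by -0.6 kcal/mol: from 64.0 kcal/mol to 63.4 kcal/mol. The class's own record, 297 steps computed alike: a median move of -0.3 kcal/mol, eight of ten from -1.0 kcal/mol to +0.4 kcal/mol: this step lies inside that span. In the median the class hardly moves, by -0.3 kcal/mol: what matters is the allowance; the barrier at B3LYP-D3(BJ)/def2-SVP of a next step computed alike is estimated by its barrier at B3LYP/def2-SVP with the class's median added, give or take 0.7 kcal/mol: it held in eight of ten or more of these steps. With nothing added this step's barrier at B3LYP/def2-SVP lies 0.6 kcal/mol from the one at B3LYP-D3(BJ)/def2-SVP; the class's median brings it to 63.7 kcal/mol, which is 0.3 kcal/mol off: within the allowance. This step is itself among the 297 steps counted.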